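In the substrate, `c1([n+]([O-])onc1Oc1cc([CH:3]=[O:7])ccc1)S(=O)(c1ccccc1)=O`, C3 carries O7 and one hydrogen and sits directly on a benzene ring. That benzene ring has an oxygen meta to the aldehyde group, and this oxygen links it to a five-membered ring bearing a phenylsulfonyl group. In the mesityltriazolylidene, `Cc1cc(C)c(c(C)c1)N1[C:8]N2CCCC2=N1`, C8 is the carbene carbon and sits between two nitrogens. One of these nitrogens carries the mesityl group, and the other is shared by the two fused five-membered rings. The full step, with the methanol, is drawn as `c1c(cc(cc1)Oc1c(S(=O)(c2ccccc2)=O)[n+](on1)[O-])[CH:3]=[O:7].N1(c2c(C)cc(cc2C)C)N=C2N(CCC2)[C:8]1.CO>>c1c(S(=O)(=O)c2c(Oc3cccc(c3)[C@H:3]([c:8]3[n+](nc4CCCn43)-c3c(cc(cc3C)C)C)[O-:7])no[n+]2[O-])cccc1.CO`. The change drawn is an addition of an N-heterocyclic carbene to an aldehyde, with methanol beside the oxygen. Between the two sides C3-C8 forms, and O7-C3 falls to a single bond. In the product O7 has a negative formal charge, and the nitrogen bearing the mesityl group has a positive one.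

From the structures the forecaster reasoned that this separation of charge would get no outside help in the gas phase. Methanol could sit against O7 and partly replace that help. The forecaster thought the electron-poor ring on the meta oxygen should make the aldehyde slightly more electrophilic. The mesityl group beside C8 should push the other way, and the extra ring nitrogen should make the carbene less nucleophilic. The forecaster expected a fairly late transition state, made somewhat earlier by the methanol. It reasoned that the forming C3-C8 bond should be well shortened but clearly longer than a finished single bond.

The optimised saddle point has C3-C8 of length 2.08 Å at the saddle, and the product side has C3-C8 measuring 1.55 Å at the end of the path. The blind forecast of 2.00 Å for C3-C8 in the transition structure is 0.08 Å shorter than the calculated value. Bond orders are Wiberg values, from GFN2-xTB. The saddle point shows a C3-C8 bond order of 0.38 at the transition state and an O7-C3 bond order of 1.56.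

How high is the step? Gas-phase electronic energy is meant, measured from the starting minimum; in that minimum the molecules form a single complex. The neural network potential OrbMol v2 supplied energies and geometries. The potential approximates ωB97M-V/def2-TZVPD. Electronic energies were corrected by a small network taught on related steps at the potential's target DFT level. For this addition the calculation arrives at an activation barrier of 2.6 kcal/mol. The blind forecast of 11.0 kcal/mol for the barrier lies 8.4 kcal/mol over the calculated value. The overall balance of the step is an energy change of -5.7 kcal/mol from the first minimum to the last, where the products lie together as one complex. Just one starting conformer and arrangement of the partners was followed. Not drawn is a hydrogen bond at all three points, from a hydroxyl hydrogen of the methanol to O7. In one direction, forward or back, the barrier is near the method's error.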